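The ring in which the bonds change is the ring of six reacting atoms at the saddle point of the step `C/[CH:1]=[CH:5]/[CH2:3][O:6]/[CH:8]=[CH:2]/c1ccc(Br)cc1>>C[C@H:1]([CH:5]=[CH2:3])[C@@H:2](c1ccc(Br)cc1)[CH:8]=[O:6]`. Its members, in sequence around it, are C1, C5, C3, O6, C8 and C2, and they lie roughly as in the boat form of cyclohexane. The step drawn here, read from left to right, is a Claisen-type [3,3]-sigmatropic rearrangement of an allyl vinyl or allyl aryl ether, sulfide or amine.

The drawn structures tell us what has to happen. In the reactant, C1 carries the methyl group and C2 carries the bromophenyl group, while the methylene carbon C3 is bound to O6, which in turn is bound to C8. Across the step, C2-C1 forms, O6-C3 breaks, C8-O6 rises to a double bond, C3-C5 rises to a double bond, C2-C8 drops to a single bond and C5-C1 drops to a single bond. In the product, C1 holds the methyl group and the vinyl unit of C5 and C3, while C2 holds the bromophenyl group and the aldehyde carbon C8.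

The saddle point and the minima on both sides were optimised at B3LYP-D3(BJ)/def2-SVP in gas phase, and every other level discussed here is a single point on those geometries. Two questions are open. How high is the barrier on this path, and how far does that number differ from level to level? What follows concerns this one saddle point alone. Read every energy as electronic energy at B3LYP-D3(BJ)/def2-SVP in the gas phase unless the sentence names something else, and every barrier as measured from the reactant at its lowest located minimum.

Begin with the shifts, and with the basis set held fixed: in electronic energy in the gas phase, the change from B3LYP-D3(BJ)/def2-SVP to B3LYP/def2-SVP//B3LYP-D3(BJ)/def2-SVP raises the barrier, counted from the reactant at its lowest located minimum, by 5.7 kcal/mol. A change of basis set comes next: in electronic energy in the gas phase, the change from B3LYP-D3(BJ)/def2-SVP to B3LYP-D3(BJ)/def2-TZVP//B3LYP-D3(BJ)/def2-SVP lowers the barrier, counted from the reactant at its lowest located minimum, by 2.0 kcal/mol. Two further levels share that second basis set. For the former, in electronic energy in the gas phase, the change from B3LYP-D3(BJ)/def2-SVP to M06-2X/def2-TZVP//B3LYP-D3(BJ)/def2-SVP raises the barrier, counted from the reactant at its lowest located minimum, by 9.0 kcal/mol. For the latter, in electronic energy in the gas phase, the change from B3LYP-D3(BJ)/def2-SVP to ωB97M-V/def2-TZVP//B3LYP-D3(BJ)/def2-SVP raises the barrier, counted from the reactant at its lowest located minimum, by 7.1 kcal/mol.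

What, then, are the barriers themselves? Level after level on the same structures (the saddle point and the minima on both sides, from B3LYP-D3(BJ)/def2-SVP), the barrier in electronic energy above the reactant at its lowest located minimum in the gas phase reads 26.9 kcal/mol at B3LYP-D3(BJ)/def2-SVP, 32.6 kcal/mol at B3LYP/def2-SVP, 24.9 kcal/mol at B3LYP-D3(BJ)/def2-TZVP, 35.9 kcal/mol at M06-2X/def2-TZVP and 34.0 kcal/mol at ωB97M-V/def2-TZVP.

The other end of the path remains: where does the product lie relative to the reactant at each of these levels? For the step as drawn, the calculation gives a reaction energy of -9.6 kcal/mol at B3LYP-D3(BJ)/def2-SVP in the gas phase, in electronic energy, between the reactant and the product, each at its lowest located minimum. Next comes a reaction energy of -4.7 kcal/mol at B3LYP/def2-SVP//B3LYP-D3(BJ)/def2-SVP in the gas phase, in electronic energy, between the reactant and the product, each at its lowest located minimum. The change of basis set brings a reaction energy of -9.6 kcal/mol at B3LYP-D3(BJ)/def2-TZVP//B3LYP-D3(BJ)/def2-SVP in the gas phase, in electronic energy, between the reactant and the product, each at its lowest located minimum. The remaining two levels give a reaction energy of -9.0 kcal/mol at M06-2X/def2-TZVP//B3LYP-D3(BJ)/def2-SVP in the gas phase, in electronic energy, between the reactant and the product, each at its lowest located minimum and a reaction energy of -12.7 kcal/mol at ωB97M-V/def2-TZVP//B3LYP-D3(BJ)/def2-SVP in the gas phase, in electronic energy, between the reactant and the product, each at its lowest located minimum.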